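Look at the two reactants as drawn before you think about any energy. The amino member is `C/[CH:6]=[C:2](/N)[N:9](N)[CH2:5]C` and the hydrogen member is `C/[CH:6]=[C:2](/N)[NH:9][CH2:5]C`. In both, N9 is bonded to C2 and to the methylene carbon C5 of an ethyl group, C2 carries an amino group of its own and is double-bonded to C6, and C6 bears a methyl group. Where does the one change sit? It sits on N9 itself, an atom that gives up a bond: an amino group in one case, a hydrogen atom in the other.

What must happen between reactant and product? The bond C5-N9 breaks and the bond C5-C6 forms. The bond N9-C2 rises to a double bond, and C2-C6 drops to a single bond. The products are `C[CH:6](/[C:2](N)=[N:9]/N)[CH2:5]C` and `[H]/[N:9]=[C:2](\N)[CH:6](C)[CH2:5]C`, and at the transition state the reacting atoms C5, N9, C2 and C6 form a ring of four atoms.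

What would one say from the structures alone? The forecaster reasoned that two neighbouring nitrogen lone pairs should raise the energy of the amino reactant and weaken the bond from nitrogen to the ethyl carbon. It reasoned that the neighbouring amino nitrogen could share electron density with the developing carbon-nitrogen double bond and with the migrating carbon, which a hydrogen atom could not do. The forecaster thought that the amino group close to the migrating ethyl group would take something back, and that the electronic help would be indirect. The forecaster expected the amino member to have the lower barrier, with only a narrow gap between the two.

A word on conventions: what follows is electronic energy at B3LYP-D3/TZVP in the gas phase wherever nothing else is named, with each barrier counted from the reactant as the data set optimised it on its own. The energies are the RGD1 data set's own, at B3LYP-D3/TZVP; the set assigned each saddle point to its reaction with a trained classifier and reports no path followed from any of them at a DFT level; bond orders and charges are ours, at B3LYP-D3(BJ)/def2-SVP on the data set's geometries. On which of the two members it is: the blind forecast that the amino member would have the lower barrier holds: the barrier in electronic energy at B3LYP-D3/TZVP in the gas phase (above the reactant as the data set optimised it on its own) for the hydrogen member, 79.9 kcal/mol, is higher than that for the amino member, 67.7 kcal/mol. As for the size of the difference, the blind forecast of 2.0 kcal/mol for the gap by which the amino member would lie below the other, both barriers taken in electronic energy at B3LYP-D3/TZVP in the gas phase (above the reactant as the data set optimised it on its own), came out 10.2 kcal/mol too small. Set side by side, the barrier in electronic energy at B3LYP-D3/TZVP in the gas phase (above the reactant as the data set optimised it on its own) of the amino member lies 12.2 kcal/mol below that of the hydrogen member.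

Now put the two saddle points next to each other. The changed group stands on N9. The bond to ask about at once is C5-N9, and here C5-N9 at the transition state of the amino member, 2.13 Å, is shorter than that bond at the transition state of the hydrogen member, 2.19 Å. Then the new bond: C5-C6 at the transition state of the amino member, 2.48 Å, is shorter than that bond at the transition state of the hydrogen member, 2.52 Å. How far has each bond come? You need the convention here: bond orders are Wiberg bond orders in the IAO basis and charges are IAO charges, at B3LYP-D3(BJ)/def2-SVP on the data set's geometries. Within the amino member, C5-N9 is further along than C5-C6 at the transition state of the amino member, and at the transition state of the hydrogen member, C5-C6 is less advanced than C5-N9. For the position of the saddle point, the transition state is central in both members.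

Where does the product side lie? In the calculation, the reaction energy in electronic energy at B3LYP-D3/TZVP in the gas phase (between the molecules of the two sides, each as the data set optimised it on its own) for the amino member, -21.8 kcal/mol, is lower than that for the hydrogen member, -15.4 kcal/mol.

Now the charges on the reacting atoms, taken atom by atom. On the nitrogen that bears the changed group, the charge on N9 at the transition state of the hydrogen member, -0.51 e, is more negative than that at the transition state of the amino member, -0.24 e. On the carbon that receives the ethyl group, the charge on C6 at the transition state of the hydrogen member, -0.32 e, and that at the transition state of the amino member, -0.32 e, are about the same. On the migrating carbon, the charge on C5 at the transition state of the amino member, -0.16 e, is more negative than that at the transition state of the hydrogen member, -0.11 e. Which of these charges goes along with the barrier in this pair? In this pair the lower barrier in electronic energy at B3LYP-D3/TZVP in the gas phase goes with the more negative charge on C5 at the transition state.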